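`COC(=O)OC[CH2:1][C:3](=O)[N:8]=[N+:5]=[N-:9]>>COC(=O)OC[CH2:1][N:8]=[C:3]=O.[N:5]#[N:9]` and `O=[C:3]([N:8]=[N+:5]=[N-:9])[CH2:1]COc1ccccc1>>[N:9]#[N:5].O=[C:3]=[N:8][CH2:1]COc1ccccc1`.

Taken from left to right as drawn, the one reaction is a Curtius rearrangement and so is the other.

One group is swapped between the two: the methoxycarbonyloxy member carries a methoxycarbonyloxy group, and the phenoxy member carries a phenoxy group in that same spot. Left-hand side of each reaction: one acyl azide, with the carbonyl carbon C3 bonded to the methylene carbon C1 and to the azide chain N8, N5, N9. Right-hand side of each: two molecules, an isocyanate and dinitrogen. The isocyanate has N8 between C1 and C3, and the dinitrogen is N5 and N9 alone. Same bookkeeping for both members. C1-N8 is the new bond, and C1-C3 and N8-N5 are lost. C3-N8 rises to a double bond, and N5-N9 rises to a triple bond. Now the location of the swapped group, worth pinning down for later. In each member it is attached through an oxygen atom to an unlabelled methylene carbon, and that methylene carbon is bonded to C1. On both sides of both reactions, then, the group stands one methylene away from C1.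

Structures are not part of the comparison: reactants and products are those optimised at B3LYP-D3(BJ)/def2-SVP for both levels; the four reaction energies are electronic energies, computed for the gas phase; one definition serves both members: right-hand side less left-hand side, taken between the separate, relaxed molecules of the two sides; which member has the lower, that is the more negative, reaction energy is said only for differences above 1.0 kcal/mol.

For the reaction energy at B3LYP-D3(BJ)/def2-SVP the calculation returns -43.3 kcal/mol for the methoxycarbonyloxy member and -45.3 kcal/mol for the phenoxy member: a difference of 2.0 kcal/mol, and the phenoxy member lies lower.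

At B3LYP-D3(BJ)/def2-TZVP the reaction energy of the methoxycarbonyloxy member is -48.4 kcal/mol and that of the phenoxy member -49.9 kcal/mol; the difference comes to 1.5 kcal/mol, and the lower value belongs to the phenoxy member.

The phenoxy member's reaction energy less the methoxycarbonyloxy member's equals the energy of an exchange on paper, in which the phenoxy member's reaction runs forwards and the methoxycarbonyloxy member's backwards.

Between B3LYP-D3(BJ)/def2-SVP and B3LYP-D3(BJ)/def2-TZVP the shifts in reaction energy are -5.1 kcal/mol for the methoxycarbonyloxy member, -4.6 kcal/mol for the phenoxy member; the difference reads -2.0 kcal/mol at B3LYP-D3(BJ)/def2-SVP and -1.5 kcal/mol at B3LYP-D3(BJ)/def2-TZVP and so changes by 0.5 kcal/mol.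

For this class the count runs over 297 pairs, which draw on 203 reactions: 0.2 kcal/mol is the median size of a difference's change, 4.9 kcal/mol that of a reaction energy's shift; in eight pairs out of ten the change is 0.5 kcal/mol or less; for the 148 pairs that can be ranked at B3LYP-D3(BJ)/def2-SVP, the ranking at B3LYP-D3(BJ)/def2-TZVP is the same in 136, reversed in none and too close to call in 12; this pair was itself counted.

If the pair is a new one of this class, the difference at B3LYP-D3(BJ)/def2-TZVP can be put equal to the one at B3LYP-D3(BJ)/def2-SVP, a rule that is off by 0.5 kcal/mol or less eight times out of ten; of the 148 ranked pairs the ranking survives in 136; for a single reaction energy the median shift is 4.9 kcal/mol, two times the difference's 0.2 kcal/mol or more; agreement between the two settings is counted; the accuracy of either level is a separate matter.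

Held against that rule, this pair's difference changes by 0.5 kcal/mol, within the rule's 0.5 kcal/mol; the ranking is the same both times: the phenoxy member lies lower at B3LYP-D3(BJ)/def2-SVP and at B3LYP-D3(BJ)/def2-TZVP.

How often such an estimate holds was counted on some computed cases of the class; for further cases it may hold less often.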